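B: How high is the barrier for the step `CN(C)C(=O)C[C:7]1([Br:9])[N:3]=[N:4]1>>CN(C)C(=O)C[C:7][Br:9].[N:3]#[N:4]`?

A: The step drawn here, read from left to right, is a loss of dinitrogen from a diazirine to a carbene.

B: Start from the drawing, then. What stands on the left?

A: A three-membered ring of one carbon and two nitrogens. C7 is the ring carbon, and N3 and N4 are joined by a double bond. C7 bears Br9 and a methylene group, and that methylene leads on to the dimethylamide group.

B: What has to change to reach the right side?

A: Two bonds break, C7-N3 and C7-N4. N3-N4 rises to a triple bond, and those two atoms leave as `N#N`. C7 stays with Br9 and the methylene group in `CN(C)C(=O)C[C]Br`.

B: Two things are open, then. How stretched is each ring bond at the transition state, and does the bond to the bromine take any part there?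

A: Take the lengths. The reactant has a C7-N3 distance of 1.45 Å at the reactant end of the path and a C7-N4 distance of 1.45 Å. The saddle point of the calculation has C7-N3 at 1.77 Å and C7-N4 at 2.05 Å at the transition state, and a single imaginary frequency of 511i cm-1.

B: And the bonding itself? How far has each ring bond gone?

A: The charges are IAO charges and the bond orders are of Wiberg's kind, in the IAO basis, at B3LYP-D3(BJ)/def2-SVP. The bond order of C7-N3 at the transition state, 0.62, is larger than that of C7-N4, 0.51. Expressed as progress, C7-N3 has covered 36% of the way to its product bond order at the transition state, and C7-N4 has covered 48% of the way to its product bond order.

B: Where does that put the saddle point between the two ends?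

A: The two breaking bonds have made 42% of their change in bond order on average, and this is a central transition state. Along the path the bonds change in one stage.

B: What of the nitrogen pair and the bromine?

A: The calculation has N3-N4 with a bond order of 2.41 at the transition state, beside C7-Br9 with a bond order of 1.11.

B: Which atoms take up charge as the ring opens?

A: Side by side, the ring carbon shows C7 with a charge of 0.10 e at the reactant end of the path and C7 with a charge of -0.12 e at the transition state. One of its nitrogen neighbours shows N3 with a charge of -0.07 e at the reactant end of the path and N3 with a charge of 0.01 e at the transition state.

B: That leaves the climb. What does it come to?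

A: Unless something else is named, an energy here is a free energy (harmonic, 1 atm) at ωB97X-D/def2-TZVP on geometries from B3LYP-D3(BJ)/def2-SVP in the gas phase and a barrier is counted from the minimum at the reactant end of the path. On that footing the calculation gives a barrier that comes to 33.2 kcal/mol above the minimum at the reactant end of the path, in free energy (harmonic, 1 atm) at ωB97X-D/def2-TZVP//B3LYP-D3(BJ)/def2-SVP in the gas phase.

B: And where does the step end?

A: The step ends with a reaction energy of 1.7 kcal/mol between the minima at the two ends of the path, in free energy (harmonic, 1 atm) at ωB97X-D/def2-TZVP//B3LYP-D3(BJ)/def2-SVP in the gas phase.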